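`COc1ccccc1[S@@:8](=[O:6])[S:9][CH3:3]`

Start at the reacting atoms on the left of the drawing: S8 carries a benzene ring with a methoxy group on the neighbouring ring carbon, O6 is doubly bonded to S8, and the methyl carbon C3 sits on S9. The step as drawn is `COc1ccccc1[S@@:8](=[O:6])[S:9][CH3:3]>>COc1ccccc1[S:8][OH:6].[S:9]=[CH2:3]`. As drawn, from left to right, this step is a syn elimination of a thiosulfinate over five centres, giving a thiocarbonyl compound and a sulfenic acid. The left side is one neutral molecule, with S8 and S9 bonded to each other and S8 drawn as a stereocentre. H3 is one of three hydrogens on C3, and C3 carries no carbon group. The right side holds two neutral molecules. One is the sulfenic acid, in which the methoxy-bearing ring still sits on S8 and a hydroxyl group made up of O6 and the former H3 has taken the place of the doubly bonded oxygen. The other is thioformaldehyde, a one-carbon molecule built on C3 and S9. The one new bond on the product side is H3-O6. Two bonds are gone: H3-C3 and S9-S8. Two more bonds stay in place but are drawn differently: C3-S9 rises to a double bond, and S8-O6 drops to a single bond. S8 has three neighbours on the left and two on the right, and the drawn stereocentre at S8 is gone from the product.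

Energies, geometries and harmonic frequencies alike come from B3LYP-D3(BJ)/def2-SVP, gas phase; each reaction energy is the difference between the separate, relaxed molecules of the two sides: what the product side has, less what the reactant side has; throughout this class one molecule becomes two. This step has an electronic reaction energy of 21.2 kcal/mol; with zero-point energy it stands at 18.8 kcal/mol: a correction of -2.4 kcal/mol. Every vibration keeps some energy even at absolute zero, its zero-point energy; two molecules made from one have fewer vibrations together than the one had. Leaving the class aside and counting all 8,144 computed steps in which one molecule becomes two, none larger than 24 non-hydrogen atoms, -3.8 kcal/mol is the median correction, and from -5.0 kcal/mol to -2.4 kcal/mol lie four in five; without a class to go by, the estimate is the electronic reaction energy less 3.8 kcal/mol, give or take 1.4 kcal/mol. -2.5 kcal/mol is the median correction of 83 counted steps of this one class; four in five of them lie from -2.8 kcal/mol to -2.0 kcal/mol; this step lies inside that range. The finer rule puts the reaction energy with zero-point energy of a further step of the class at its electronic reaction energy less 2.5 kcal/mol, margin 0.5 kcal/mol, that range's farthest reach from its median; neither margin says how accurate a reaction energy is at this level: each measures the spread of the correction. The coarser rule, worked on this step, gives 17.4 kcal/mol where the calculation has 18.8 kcal/mol: 1.4 kcal/mol apart, inside the coarser rule's margin of 1.4 kcal/mol. By the class's rule the estimate is 21.2 kcal/mol less 2.5 kcal/mol, or 18.7 kcal/mol: a gap of 0.1 kcal/mol to the computed 18.8 kcal/mol, inside that rule's margin of 0.5 kcal/mol; on this step the class's rule is the closer of the two.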